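Student: If I quote a barrier for two chloroketene molecules closing to the ring, how far does the number depend on the level that I name?

Tutor: Let us begin with the structures themselves. The two reactants are the same molecule, `O=[C:8]=[CH:2]Cl` and `O=[C:4]=[CH:5]Cl`. In the one, C8 is the carbonyl carbon: it carries the oxygen and is doubly bonded to C2, and C2 bears a hydrogen and a chlorine. In the other, C4 is the carbonyl carbon and C5 is the carbon with hydrogen and chlorine. Now look at the product, `O=[C:8]1[C@H:2](Cl)[C:4](=O)[C@@H:5]1Cl`. It is a ring of four carbons in which carbonyl carbons and chlorine-bearing carbons alternate. Every chlorine-bearing carbon has therefore found the carbonyl carbon of the other molecule. C2-C4 forms, and C8-C5 forms. Within each molecule, C2-C8 drops to a single bond, and C5-C4 drops to a single bond. The two carbon-oxygen double bonds are drawn unchanged, and C2 and C5 have become stereocentres.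

So much for the drawing. The saddle point and the minima on both sides of it were optimised at B3LYP-D3(BJ)/def2-SVP, and each of the other levels is a single point on those geometries. What remains open is this. How high is the barrier at the geometry's own level? What do the four other levels give for it? What does each give for the reaction energy? And how far, and which way, does each stand from the geometry's own level?

A convention comes before any number: unless something else is named, an energy here is an electronic energy at B3LYP-D3(BJ)/def2-SVP in the gas phase, and a barrier is counted from the separated molecules.

Take the barriers, one level after another. According to the calculation, the barrier in electronic energy above the separated molecules in the gas phase, always with the saddle point and the minima on both sides as optimised at B3LYP-D3(BJ)/def2-SVP, comes to 8.1 kcal/mol at B3LYP-D3(BJ)/def2-SVP, 13.1 kcal/mol at B3LYP/def2-SVP, 6.8 kcal/mol at B3LYP-D3(BJ)/6-31G(d), 11.8 kcal/mol at M06-2X/6-311+G(d,p) and 6.4 kcal/mol at PBE0-D3(BJ)/def2-SVP.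

Now the reaction energies, in the same order of levels. The geometry's own level yields a reaction energy in electronic energy between the separate, relaxed molecules of the two sides at B3LYP-D3(BJ)/def2-SVP in the gas phase that comes to -32.9 kcal/mol. Next comes a reaction energy in electronic energy between the separate, relaxed molecules of the two sides at B3LYP/def2-SVP//B3LYP-D3(BJ)/def2-SVP in the gas phase that comes to -27.7 kcal/mol. The third level has a reaction energy in electronic energy between the separate, relaxed molecules of the two sides at B3LYP-D3(BJ)/6-31G(d)//B3LYP-D3(BJ)/def2-SVP in the gas phase that comes to -35.8 kcal/mol. The fourth has a reaction energy in electronic energy between the separate, relaxed molecules of the two sides at M06-2X/6-311+G(d,p)//B3LYP-D3(BJ)/def2-SVP in the gas phase that comes to -33.4 kcal/mol. The fifth has a reaction energy in electronic energy between the separate, relaxed molecules of the two sides at PBE0-D3(BJ)/def2-SVP//B3LYP-D3(BJ)/def2-SVP in the gas phase that comes to -40.3 kcal/mol.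

That leaves the shifts of the barrier against the geometry's own level, again level by level. In electronic energy in the gas phase, the change from B3LYP-D3(BJ)/def2-SVP to B3LYP/def2-SVP//B3LYP-D3(BJ)/def2-SVP raises the barrier, counted from the separated molecules, by 5.0 kcal/mol. In electronic energy in the gas phase, the change from B3LYP-D3(BJ)/def2-SVP to B3LYP-D3(BJ)/6-31G(d)//B3LYP-D3(BJ)/def2-SVP lowers the barrier, counted from the separated molecules, by 1.3 kcal/mol. In electronic energy in the gas phase, the change from B3LYP-D3(BJ)/def2-SVP to M06-2X/6-311+G(d,p)//B3LYP-D3(BJ)/def2-SVP raises the barrier, counted from the separated molecules, by 3.7 kcal/mol. In electronic energy in the gas phase, the change from B3LYP-D3(BJ)/def2-SVP to PBE0-D3(BJ)/def2-SVP//B3LYP-D3(BJ)/def2-SVP lowers the barrier, counted from the separated molecules, by 1.7 kcal/mol.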